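`[CH3:7][OH:4].COC[C:2](c1ccc(F)cc1)=[O:9]>>[CH2:7]=[O:4].COC[C@H:2](c1ccc(F)cc1)[OH:9]`

`[CH3:7][OH:4].COC[C:2](c1ccc(C(F)(F)F)cc1)=[O:9]>>[CH2:7]=[O:4].COC[C@@H:2](c1ccc(C(F)(F)F)cc1)[OH:9]`

Each of the two reactions drawn here, read from left to right, is an uncatalysed transfer of two hydrogens from an alcohol to a carbonyl group.

Methanol is the alcohol in both the 4-fluorophenyl member and the 4-(trifluoromethyl)phenyl member, and its atoms carry the same labels in each: C7 is the methyl carbon, O4 the hydroxyl oxygen, H7 one of the three hydrogens on C7, and H4 the hydrogen on O4. The carbonyl partner in each member is an aryl ketone. Its carbonyl carbon, C2, is double-bonded to O9 and single-bonded to a methoxymethyl group and to a benzene ring. The bond changes are the same in both members. The H7-C7 bond breaks and the H7-C2 bond forms. The O4-H4 bond breaks and the H4-O9 bond forms. C7-O4 rises to a double bond, and C2-O9 drops to a single bond. The one group that is changed is the substituent on the ring: a fluorine atom in the 4-fluorophenyl member, a trifluoromethyl group in the 4-(trifluoromethyl)phenyl member. The aryl group as a whole sits on C2, an atom that gains a bond; the changed substituent stands further off, on the ring carbon opposite the one bonded to C2. The products of each member are formaldehyde, from methanol, and a secondary alcohol, in which C2 bears the former H7, the hydroxyl group made up of O9 and the former H4, the methoxymethyl group and the aryl ring.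

The geometries come from B3LYP-D3(BJ)/def2-SVP for both levels; which barrier is the lower is said only for gaps over 1.0 kcal/mol; both members' barriers are counted from the separated molecules; the barriers are told in electronic energy, in the gas phase. The barriers at B3LYP/def2-SVP are 26.9 kcal/mol for the 4-fluorophenyl member and 28.5 kcal/mol for the 4-(trifluoromethyl)phenyl member, a gap of 1.6 kcal/mol with the 4-fluorophenyl member as the lower. For the 4-fluorophenyl member the barrier at B3LYP-D3(BJ)/def2-SVP is 22.9 kcal/mol, for the 4-(trifluoromethyl)phenyl member it is 23.6 kcal/mol; the gap, 0.7 kcal/mol, is too close to call. The change from B3LYP/def2-SVP to B3LYP-D3(BJ)/def2-SVP moves the 4-fluorophenyl member's barrier by -4.0 kcal/mol and the 4-(trifluoromethyl)phenyl member's by -4.9 kcal/mol; the gap between the two, counted as the 4-(trifluoromethyl)phenyl member's barrier less the 4-fluorophenyl member's, changes from +1.6 kcal/mol to +0.7 kcal/mol, by 0.9 kcal/mol. Among 250 counted pairs that 226 reactions of the class form, a gap moves by 0.6 kcal/mol in the median where a barrier moves by 5.2 kcal/mol (sizes alone), and by 1.2 kcal/mol or less in eight pairs of ten; among the 144 pairs with a called gap at B3LYP/def2-SVP the order is the same at B3LYP-D3(BJ)/def2-SVP for 111, the other way round for none and too close to call for 33; the count holds this pair too. When a further pair of the class is taken up, the gap at B3LYP/def2-SVP stands for the gap at B3LYP-D3(BJ)/def2-SVP, give or take 1.2 kcal/mol in eight cases of ten; a single barrier is another matter: its median move, 5.2 kcal/mol, is at least twice the gap's, 0.6 kcal/mol; none of these numbers says how accurate either level is. This pair's gap moves by 0.9 kcal/mol, within the 1.2 kcal/mol that eight of ten keep; the 4-fluorophenyl member has the lower barrier at B3LYP/def2-SVP; at B3LYP-D3(BJ)/def2-SVP the two are too close to call.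

How often such an estimate holds was counted on some computed cases of the class; for further cases it may hold less often.

B3LYP-D3(BJ)/def2-SVP puts the barriers too low: on the same geometries ωB97M-V/def2-TZVP gives 31.7 kcal/mol for the 4-fluorophenyl member and 32.2 kcal/mol for the 4-(trifluoromethyl)phenyl member.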